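What can be read off the drawing before any number is asked for? The reactant `C1COC([C:1]#[C:9][CH2:5][O:7][CH:4]=[CH2:6])O1` carries a five-membered cyclic acetal ring on C1, one end of the alkyne. The other alkyne carbon, C9, bears the methylene C5, and C5 is bonded to the ether oxygen O7. O7 in turn sits on C4 of a vinyl group whose free end is the methylene C6. In the product `C1COC([C:1]([CH2:6][CH:4]=[O:7])=[C:9]=[CH2:5])O1` the acetal ring still stands on C1, but C1 now also bears C6, and C4 has become an aldehyde carbon.

Which bonds have to change to get there? C6-C1 forms and O7-C5 breaks. C4-O7 rises to a double bond, as does C5-C9, so that an allene appears. C6-C4 drops to a single bond. The triple bond C9-C1 is left as a double bond in the product. The reacting atoms form a ring of six atoms at the transition state.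

What would one say without a calculation? The forecaster pictured a single cyclic rearrangement with no intermediate, so it expected one stage and one barrier. The forecaster thought that the barrier should be set by bringing the two ends within reach and by distorting the linear alkyne unit. It reasoned that the acetal group on C1 might bring the barrier down somewhat. The forecaster argued that oxygen should steady the charge developing on the enol fragment, so it expected the carbon-oxygen bond to stretch while the new carbon-carbon bond would still be long. It expected the transition state to be central.

Two conventions have to be fixed before the path can be followed. On the energies: what follows is electronic energy at B3LYP-D3(BJ)/def2-SVP in the gas phase wherever nothing else is named, with each barrier counted from the minimum at the reactant end of the path. On the bonds: the bond orders are of Wiberg's kind, in the IAO basis.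

Where do the two ends C6 and C1 stand on the way up, and what has happened to the ether bond there? In the calculation, 25% into the stretch of the path in which the bonds change, the electronic energy at B3LYP-D3(BJ)/def2-SVP in the gas phase stands at 20.5 kcal/mol above the minimum at the reactant end of the path; C6-C1 is 2.34 Å long (bond order 0.14), O7-C5 is 1.52 Å long (0.82).

How high is the top? The path passes over a barrier of 24.7 kcal/mol in electronic energy above the minimum at the reactant end of the path at B3LYP-D3(BJ)/def2-SVP in the gas phase. A second level on the same geometry yields a barrier of 28.6 kcal/mol in electronic energy above the minimum at the reactant end of the path at ωB97M-V/def2-TZVP//B3LYP-D3(BJ)/def2-SVP in the gas phase. As for the height, the blind forecast of 29.0 kcal/mol for the barrier in electronic energy above the minimum at the reactant end of the path at B3LYP-D3(BJ)/def2-SVP in the gas phase was 4.3 kcal/mol too high.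

Where on the path does that top lie? The computed answer is that the transition state comes at 43% of the stretch of the path in which the bonds change. On its position, the blind forecast that the transition state would be central does not hold: judged by how far the bond changes have come, the transition state is early.

The next thing to know is the sequence of the two bonds, and each has its own midpoint. C6-C1 is half changed at 51% of the stretch of the path in which the bonds change, and O7-C5 is half changed at 51% of that stretch. The blind forecast that O7-C5 would change before C6-C1 along the path does not hold: along the path O7-C5 and C6-C1 change together.

What do the same two bonds look like beyond the top, on the product side? There, 74% into the stretch of the path in which the bonds change, the electronic energy at B3LYP-D3(BJ)/def2-SVP in the gas phase stands at 7.1 kcal/mol above the minimum at the reactant end of the path; C6-C1 is 1.74 Å long (bond order 0.80), O7-C5 is 2.06 Å long (0.17).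

One question remains, whether any pause divides the bond changes. The blind forecast that the path would run in one stage holds: along the path the bonds change in one stage.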